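A: In `CC[C@@H]1[C@@H]([N+](=O)[O-])[C@H:5]2[CH:8]=[N:3][C@:4]1(C)[N:9]=[N:6]2>>CC[C@@H]1[C@@H]([N+](=O)[O-])[CH:5]=[CH:8][N:3]=[C:4]1C.[N:6]#[N:9]` two bonds have to break, C4-N9 and N6-C5, and none has to form between atoms that stand apart.

B: Where do those two bonds sit in the reactant?

A: `CC[C@@H]1[C@@H]([N+](=O)[O-])[C@H:5]2[CH:8]=[N:3][C@:4]1(C)[N:9]=[N:6]2` is bicyclic, with C4 and C5 as its bridgeheads. Three bridges of two atoms each join them: C8 and N3; N9 and N6; and the pair of ring carbons that carry the ethyl group and the nitro group. C4 also holds a methyl group, and C5 holds a hydrogen.

B: So the bridge of N9 and N6 leaves as one unit?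

A: Yes. Cutting C4-N9 and N6-C5 frees those two atoms as `[N:6]#[N:9]`, and N9-N6 rises to a triple bond.

B: What becomes of C4 and C5? Each bridgehead gives up its bond to nitrogen.

A: Each one gets a new partner in the old bridge of C8 and N3. C4-N3 rises to a double bond and C5-C8 rises to a double bond, and C8-N3 drops to a single bond.

B: And the ring that remains?

A: `CC[C@H]1[C:4](C)=[N:3][CH:8]=[CH:5][C@@H]1[N+](=O)[O-]` has a six-membered ring of C4, N3, C8, C5 and the two carbons bearing the nitro and ethyl groups. None of the bonds at those two carbons changes, and they stay stereocentres, while C4 and C5 stop being stereocentres.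

B: How high is the barrier to that loss of dinitrogen?

A: Energies are electronic, at B3LYP-D3(BJ)/def2-SVP; the barrier is counted from the minimum at the reactant end of the path; each number in a solvent rests on single points at the gas-phase geometries and is set against the gas phase; 0.5 kcal/mol or less counts as about the same. For this loss of dinitrogen the calculation finds a barrier of 6.0 kcal/mol in the gas phase.

B: Acetonitrile raises the barrier by 1.7 kcal/mol in the conductor-like model and raises it by 2.2 kcal/mol in SMD.

A: Toluene raises the barrier by 1.0 kcal/mol in the conductor-like model and raises it by 0.9 kcal/mol in SMD.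

B: In the conductor-like model the barrier comes out 0.7 kcal/mol higher in acetonitrile than in toluene.

A: By charge is meant the IAO charge.

B: The labelled atoms are C4 and C5, the two bridgeheads, with N9 and N6 of one bridge and N3 and C8 of the other, and at them C4-N9 and N6-C5 break, N9-N6 rises to a triple bond, C4-N3 and C5-C8 rise to double bonds, and C8-N3 drops to a single bond.

A: The labelled atoms bear about as much charge, whatever its sign, at the transition state as at the reactant end of the path.

B: In every 100 steps computed alike whose labelled atoms bear about as much charge, signs aside, at the transition state, acetonitrile in the conductor-like model lowers the barrier in 51, raises it in 16 and leaves it about the same in 33: this step belongs to the 16 with the higher barrier; in SMD acetonitrile raises this step's barrier.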